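Bonds that change, as drawn in `C[C:4]#[N+:1][S-:8].C[C:3]1=[CH:2]CCC1=O>>C[C:4]1=[N:1][S:8][C@@:3]2(C)C(=O)CC[C@@H:2]12`: C4-C2 and S8-C3 have to form, C4-N1 goes from a triple bond to a double bond, and C2-C3 drops to a single bond. Nothing on that list breaks outright.

As drawn, from left to right, this step is a 1,3-dipolar cycloaddition of a nitrile sulfide to an alkene.

Reading the partners. In the nitrile sulfide `C[C:4]#[N+:1][S-:8]` the chain runs C4, N1, S8, with a methyl group on C4, a formal plus charge on N1 and a formal minus charge on S8. In the alkene `C[C:3]1=[CH:2]CCC1=O` the double bond lies in a five-membered ring. C3 carries a methyl group and stands next to the ketone carbon, while C2 carries a hydrogen. The labels fix which end goes where: C4 joins C2, and S8 joins C3.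

The product as drawn, `C[C:4]1=[N:1][S:8][C@@:3]2(C)C(=O)CC[C@@H:2]12`, has two five-membered rings sharing one edge. The shared edge is C2-C3. The formal charges are gone, N1 and S8 stay joined, and C4 keeps its methyl group. C3 now has four neighbours: S8, its methyl group, the ketone carbon and C2. The ketone group appears nowhere on the list of bonds that change.

Open questions for later me. In how many stages do the bonds change? Where on the path does the transition state lie? How high is the barrier? Where does each new bond reach the middle of its change? What is the reaction energy?

Conventions, needed from here on. Energies are given in electronic energy at B3LYP-D3(BJ)/def2-SVP in the gas phase, unless something else is named, and a barrier is counted from the complex of the two partners. Also, the charges are IAO charges and the bond orders are of Wiberg's kind, in the IAO basis.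

Stages come up for answer now. Along the path the bonds change in one stage.

Next, the position of the saddle point on the path: the transition state lies at 27% of the stretch of the path in which the bonds change, and judged by how far the bond changes have come, the transition state is early.

Now look at the two contacts between the partners, carbon to carbon and sulfur to carbon, around the top of the climb. Here, at 27% of the stretch of the path in which the bonds change the electronic energy at B3LYP-D3(BJ)/def2-SVP in the gas phase is 10.7 kcal/mol above the complex of the two partners, with C4-C2 at 2.17 Å (bond order 0.31), S8-C3 at 2.84 Å (0.19).

How high is the climb? The calculation gives a barrier of 10.7 kcal/mol in electronic energy above the complex of the two partners at B3LYP-D3(BJ)/def2-SVP in the gas phase, with a barrier of 14.6 kcal/mol in electronic energy above the complex of the two partners at ωB97M-V/def2-TZVP//B3LYP-D3(BJ)/def2-SVP in the gas phase beside it.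

Where does each new bond reach the middle of its change? C4-C2 reaches half of its change at 38% of the stretch of the path in which the bonds change, and S8-C3 reaches half of its change at 52% of that stretch.

Past the saddle point, look again at the same two contacts, this time with the new ring in view. Here, at 97% of the stretch of the path in which the bonds change the electronic energy at B3LYP-D3(BJ)/def2-SVP in the gas phase is 25.8 kcal/mol below the complex of the two partners, with C4-C2 at 1.53 Å (bond order 0.97), S8-C3 at 2.11 Å (0.80). At 97% of that stretch the path is not yet at its end: the energy there lies 5.6 kcal/mol above the minimum at the product end of the path. The step comes with a -31.4 kcal/mol reaction energy in electronic energy between the minima at the two ends of the path at B3LYP-D3(BJ)/def2-SVP in the gas phase. With the geometries unchanged, a better level, ωB97M-V/def2-TZVP, gives this step a reaction energy of -40.2 kcal/mol.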